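How high is the barrier for this step? A model answer starts from the drawing, which sets out a ketone and an iridium hydride complex as the partners: `CC(C)N1C(n2ccnc2)=Nc2ccccc2[C@@H]1C[C:7](C)=[O:1].[IrH+:3]<-1<-2<-3<-45(<-[cH]6[cH]4[cH]3[cH-]2[cH]16)<-[NH2:5]CC[N:6]5S(=O)(=O)c1ccc(C)cc1>>CC(C)N1C(n2ccnc2)=Nc2ccccc2[C@@H]1C[C@@H:7](C)[OH:1].[Ir+:3]<-1<-2<-3<-45([NH:5]CC[N:6]5S(=O)(c5ccc(cc5)C)=O)<-[cH]5[cH]1[cH]2[cH]3[cH-]54`

What happens here is the reduction of a carbonyl group by an iridium hydride and the amine bound beside it. In the starting complex Ir3 carries cyclopentadienyl and a tosylated ethylenediamine. The origin of both energies and geometries is the neural network potential OrbMol v2. Ir3 also holds the hydride H3, and N5 and N6, with the two carbons between them, complete a five-membered chelate ring. N5 keeps H5, and the sulfonyl group sits on N6. The charges drawn on the metal and on its ring cancel, and the complex is neutral. The ketone carbon C7 carries a methyl group and a methylene link to a six-membered ring fused to benzene. That ring bears an isopropyl group on nitrogen and an imidazole ring on its amidine carbon. In the drawing C7-H3 and O1-H5 form while Ir3-H3 and N5-H5 break. The drawing also fixes the configuration at C7 in the secondary alcohol it gives. This is a single step of the cycle, from a complex taken as already formed. The two molecules form a single complex at the start and at the end.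

The forecaster saw the structures, the type of step, the method and a remark on the start, but no number. The forecaster reasoned that the ring and the amine donors pushed density onto iridium, leaving a metal hydride rich in electrons, while the tosyl group drew charge from N6, tempering that hydride yet stabilising the amido product. It took N5-H5 to be acidic enough to hydrogen-bond to O1, which made the start probably a preassociated pair from which the barrier was counted. It judged the transfer concerted but asynchronous, with the hydride moving first and the proton following late. It reasoned that an unactivated aliphatic methyl ketone offered only a moderately electrophilic C7, and that the nearby heterocycle added some crowding that its polar groups might offset, which pointed to a modest barrier. The forecaster judged the trade of a ketone and a hydride for an alcohol and an unsaturated amido complex slightly uphill in the gas phase, with part of the loss recovered through donation from N5 to the metal and any hydrogen bond kept by the alcohol. From that uphill balance it expected a somewhat late saddle point, with H3 still some way from C7 and its bond to Ir3 stretched.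

The answer now turns to the calculation, energies first. OrbMol v2 approximates ωB97M-V/def2-TZVPD; a small network trained at this level on like steps corrected its electronic energies. Zero-point energy is not part of the electronic energies, and a hydrogen moves in this step. The scale is gas-phase electronic energy, from the starting form. The step climbs to a saddle point 24.6 kcal/mol above the start. The start is one located arrangement of the partners, in one conformer, which need not be the lowest. The guess for the barrier, 10.0 kcal/mol, came out 14.6 kcal/mol too low. The second minimum sits 9.7 kcal/mol above the first. On the end minus the start the forecaster said 5.0 kcal/mol, which is 4.7 kcal/mol too low. The profile also holds a barrier of 14.9 kcal/mol for the way back.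

The geometry follows, atom by atom, beginning at the metal. Ir3-H3 is 1.59 Å at the start and 1.86 Å at the saddle point. The guess for Ir3-H3 at the saddle point, 1.74 Å, was 0.12 Å too short. The hydride still bridges metal and carbon at the transition state, nearer to carbon, while the proton is on the move. The angle Ir3-H3-C7 is 151° at the saddle. The carbon side comes next. C7-H3 goes from 1.24 Å in the transition state to 1.10 Å at the end. On C7-H3 at the saddle point the forecaster gave 1.50 Å, which is 0.26 Å too long. The proton takes the other path of the transfer. At the start N5-H5 is 1.02 Å, at the transition state 1.22 Å. No length is given for O1-H5 at the transition state, where the method is less sure. At the end O1-H5 stands at 0.97 Å. The carbonyl group itself turns into the alcohol group. O1-C7 passes from 1.22 Å through 1.33 Å at the saddle to 1.43 Å. The chelate ring completes the account. Ir3-N5 passes from 2.14 Å at the start to 2.08 Å at the saddle point and to 1.92 Å at the end. Ir3-N6 is 2.12 Å at the start, 2.08 Å at the transition state and 2.04 Å at the end.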